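The question: which bonds are lost and which are new in the step `CCOC(=O)[C:5]1=[C:2](C(F)(F)F)[C@H:4]2CC[C@@H:1]1[C:7]2=[O:6]>>CCOC(=O)[C:5]1=[CH:1]CC[CH:4]=[C:2]1C(F)(F)F.[C-:7]#[O+:6]`, and which molecules stand on its two sides?

On the left, the ester group sits on C5 and the trifluoromethyl group on C2, the two carbons of the ring double bond; C1, next to C5, and C4, next to C2, each carry one hydrogen and one methylene group, and both are bonded to the carbonyl carbon C7.

The step drawn here, read from left to right, is a cheletropic loss of carbon monoxide from a cyclic ketone to a diene.

The reactant is a bicyclic ketone: a six-membered carbon ring with a carbonyl bridge of one carbon between two of its opposite ring atoms. The ester is an ethyl ester.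

The right side has two molecules. One is a diene with a six-membered carbon ring and two carbon-carbon double bonds. The other is carbon monoxide, drawn with a formal minus charge on C7 and a formal plus charge on O6.

Two bonds are gone: C4-C7 breaks and C1-C7 breaks, and C7 keeps O6 as its one partner. No pair of atoms that was unbonded on the left is bonded on the right. What is new lies in the bond orders as drawn: C4-C2 rises to a double bond, C5-C1 rises to a double bond, C2-C5 drops to a single bond, and C7-O6 rises to a triple bond. C5 and C2 are the inner carbons of the diene, C1 and C4 its ends.

Reaction energies are differences between the separate, relaxed molecules of the two sides; only the level of the energy changes: the geometries are those of B3LYP-D3(BJ)/def2-SVP; all energies are electronic energies in the gas phase. For this step the calculation gives a reaction energy of 9.5 kcal/mol at B3LYP-D3(BJ)/def2-SVP and of 4.0 kcal/mol at B3LYP-D3(BJ)/def2-TZVP: the reaction energy shifts by -5.5 kcal/mol. Within the class, over 454 counted steps, the median shift is -6.3 kcal/mol and eight of ten fall between -6.9 kcal/mol and -5.6 kcal/mol; among those counted, this step lies over that span. On a further step of the class, the class's rule gives its reaction energy at B3LYP-D3(BJ)/def2-TZVP as the one at B3LYP-D3(BJ)/def2-SVP less 6.3 kcal/mol; the margin is 0.7 kcal/mol, as far as that span reaches from the median; what the margin covers is the shift's spread among the counted steps, not the error of either level. Worked on this step, 9.5 kcal/mol less 6.3 kcal/mol makes 3.2 kcal/mol, against 4.0 kcal/mol at B3LYP-D3(BJ)/def2-TZVP, 0.8 kcal/mol away, outside the margin.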